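`Fc1ccccc1[B:4](c1ccccc1F)[CH2:3][C:6]#[N:8]`

I start with what is drawn. Boron B4 carries two fluorinated aryl rings and the methylene carbon C3. C3 sits next to C6, the carbon of the cyano group, and N8 is the far end of that group. The whole change reads `Fc1ccccc1[B:4](c1ccccc1F)[CH2:3][C:6]#[N:8]>>Fc1ccccc1[B:4](c1ccccc1F)[N:8]=[C:6]=[CH2:3]`. As drawn, from left to right, this step is a 1,3 shift of boron from carbon to nitrogen in alpha-boryl nitriles.

I read off the bonds. B4-N8 forms. B4-C3 breaks. C3-C6 gains double-bond character. On the right, C6-N8 is drawn as a double bond, and the methylene end is left bare of boron.

Now the forecast from the structures alone. The forecaster pictured boron bridging C3 and N8 as the chain bends. It expected the bending and the stretching of B4-C3 to be costly. The forecaster reasoned that the empty orbital on boron would ease this cost. The forecaster judged the loss of the boron-carbon bond and of the nitrile to be the price. It expected the strong boron-nitrogen bond to repay that price with a little to spare. The product should then lie a little below the reactant.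

How high is the climb? I fix my ground: unless something else is named, an energy here is an electronic energy at ωB97M-V/def2-TZVP on geometries from B3LYP-D3(BJ)/def2-SVP in the gas phase and a barrier is counted from the reactant at its lowest located minimum. The step has a barrier of 25.7 kcal/mol in electronic energy above the reactant at its lowest located minimum at ωB97M-V/def2-TZVP//B3LYP-D3(BJ)/def2-SVP in the gas phase. The blind forecast of 22.0 kcal/mol for the barrier in electronic energy above the reactant at its lowest located minimum at ωB97M-V/def2-TZVP//B3LYP-D3(BJ)/def2-SVP in the gas phase lies 3.7 kcal/mol under the calculated value.

I go through the kinds of energy in turn. Zero-point energy comes in with a barrier of 24.6 kcal/mol in electronic energy with zero-point energy above the reactant at its lowest located minimum at ωB97M-V/def2-TZVP//B3LYP-D3(BJ)/def2-SVP in the gas phase.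

The enthalpy of activation is the difference in enthalpy between the saddle point and the reactant, which counts zero-point and thermal energy on top of the electronic energy.

For this kind I write down a barrier of 24.1 kcal/mol in enthalpy above the reactant at its lowest located minimum at ωB97M-V/def2-TZVP//B3LYP-D3(BJ)/def2-SVP in the gas phase. On the geometry's own level, going from electronic energy to enthalpy at B3LYP-D3(BJ)/def2-SVP in the gas phase lowers the barrier, counted from the reactant at its lowest located minimum, by 1.6 kcal/mol.

Free energy is next, and I note a barrier of 25.7 kcal/mol in free energy (harmonic, 1 atm) above the reactant at its lowest located minimum at ωB97M-V/def2-TZVP//B3LYP-D3(BJ)/def2-SVP in the gas phase. I switch the standard state and note a barrier of 25.7 kcal/mol in free energy (harmonic, 1 M) above the reactant at its lowest located minimum at ωB97M-V/def2-TZVP//B3LYP-D3(BJ)/def2-SVP in the gas phase. The treatment of the low modes brings a barrier of 25.3 kcal/mol in free energy (low modes after Grimme, 1 atm) above the reactant at its lowest located minimum at ωB97M-V/def2-TZVP//B3LYP-D3(BJ)/def2-SVP in the gas phase. With both changes I arrive at a barrier of 25.3 kcal/mol in free energy (low modes after Grimme, 1 M) above the reactant at its lowest located minimum at ωB97M-V/def2-TZVP//B3LYP-D3(BJ)/def2-SVP in the gas phase.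

Now I keep the structures and vary the method. One set of structures, the saddle point and the minima on both sides as optimised at B3LYP-D3(BJ)/def2-SVP, gives a barrier in electronic energy above the reactant at its lowest located minimum in the gas phase of 26.2 kcal/mol at B3LYP-D3(BJ)/def2-SVP, 28.2 kcal/mol at B3LYP-D3(BJ)/def2-TZVP, 24.1 kcal/mol at M06-2X/def2-TZVP, 27.4 kcal/mol at ωB97X-D/def2-TZVP and 25.7 kcal/mol at ωB97M-V/def2-TZVP.

I take the shifts one at a time. With B3LYP-D3(BJ)/def2-SVP as the reference, B3LYP-D3(BJ)/def2-TZVP//B3LYP-D3(BJ)/def2-SVP gives a barrier, counted from the reactant at its lowest located minimum, that is 2.0 kcal/mol higher, in electronic energy in the gas phase. The next method is a different functional. With B3LYP-D3(BJ)/def2-SVP as the reference, M06-2X/def2-TZVP//B3LYP-D3(BJ)/def2-SVP gives a barrier, counted from the reactant at its lowest located minimum, that is 2.1 kcal/mol lower, in electronic energy in the gas phase. One more remains. With B3LYP-D3(BJ)/def2-SVP as the reference, ωB97X-D/def2-TZVP//B3LYP-D3(BJ)/def2-SVP gives a barrier, counted from the reactant at its lowest located minimum, that is 1.2 kcal/mol higher, in electronic energy in the gas phase.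

Solvent comes last. The barrier, counted from the reactant at its lowest located minimum, rises by 3.4 kcal/mol on the way from the gas phase into a conductor-like polarizable continuum model of acetonitrile, at B3LYP-D3(BJ)/def2-SVP, in electronic energy. I take the next shift. The barrier, counted from the reactant at its lowest located minimum, rises by 3.4 kcal/mol on the way from the gas phase into the SMD (solvation model based on density) continuum model of acetonitrile, at B3LYP-D3(BJ)/def2-SVP, in electronic energy. Now the other solvent. The barrier, counted from the reactant at its lowest located minimum, rises by 1.9 kcal/mol on the way from the gas phase into a conductor-like polarizable continuum model of toluene, at B3LYP-D3(BJ)/def2-SVP, in electronic energy. And its second model. The barrier, counted from the reactant at its lowest located minimum, rises by 1.3 kcal/mol on the way from the gas phase into the SMD (solvation model based on density) continuum model of toluene, at B3LYP-D3(BJ)/def2-SVP, in electronic energy.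

Where does the step lead? The path closes with a 0.6 kcal/mol reaction energy in electronic energy between the minima at the two ends of the path at ωB97M-V/def2-TZVP//B3LYP-D3(BJ)/def2-SVP in the gas phase. The geometry's own level has a -6.3 kcal/mol reaction energy in electronic energy between the minima at the two ends of the path at B3LYP-D3(BJ)/def2-SVP in the gas phase. I also note a 0.3 kcal/mol reaction energy in electronic energy between the reactant and the product, each at its lowest located minimum at ωB97M-V/def2-TZVP//B3LYP-D3(BJ)/def2-SVP in the gas phase. On the end point, the blind forecast of -3.0 kcal/mol for the reaction energy in electronic energy between the reactant and the product, each at its lowest located minimum at ωB97M-V/def2-TZVP//B3LYP-D3(BJ)/def2-SVP in the gas phase lies 3.3 kcal/mol under the calculated value.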